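`N#CC[C:7]1=[CH:6][C@H:2](c2ccccc2)[S:4](=O)(=O)[CH2:8]1>>N#CC[C:7](/[CH:6]=[CH:2]/c1ccccc1)=[CH2:8].O=[S:4]=O`

`O=C[C:7]1=[CH:6][C@@H:2](c2ccccc2)[S:4](=O)(=O)[CH2:8]1>>O=C[C:7](/[CH:6]=[CH:2]/c1ccccc1)=[CH2:8].O=[S:4]=O`

The pair shown is made of two reactions of a single class: from left to right as drawn, a cheletropic loss of sulfur dioxide from a 3-sulfolene to a diene each time.

The cyanomethyl member and the formyl member differ at a single position, the group on C7. On the left-hand side of each reaction stands one molecule, a five-membered ring of C2, S4, C8, C7 and C6, with two oxygen atoms on S4, a phenyl group on C2 and a double bond between C6 and C7. On the right-hand side stand two molecules: sulfur dioxide, which holds S4 and its two oxygen atoms, and an open-chain diene, which holds C2, C6, C7 and C8 in a row, with the phenyl group on its C2 end. In both reactions two bonds break, C2-S4 and C8-S4, and the ring opens. No new pair of atoms is joined. C2-C6 rises to a double bond, C7-C8 rises to a double bond, and C6-C7 drops to a single bond. The changed group stands on C7 on each side. C7 is itself an atom whose bonds change, and it is next to C8, one of the two carbons bonded to S4 on the left. In the cyanomethyl member a methylene carbon is joined to C7 and bears the cyano group; in the formyl member the carbonyl carbon is joined directly to C7. On the right-hand side C7 is an inner carbon of the diene, between C6 and C8.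

The four reaction energies are electronic energies, computed for the gas phase; for both members the reaction energy is taken between the separate, relaxed molecules of the two sides, right-hand side less left-hand side; the four numbers rest on the structures optimised at B3LYP-D3(BJ)/def2-SVP; reaction energies are ranked with their signs, the more negative being the lower, and not ranked at 1.0 kcal/mol or less apart. At B3LYP/def2-SVP, -5.2 kcal/mol is computed as the reaction energy of the cyanomethyl member, -3.5 kcal/mol as that of the formyl member: the cyanomethyl member is lower in reaction energy by 1.7 kcal/mol. At B3LYP-D3(BJ)/def2-SVP the cyanomethyl member shows a reaction energy of 3.8 kcal/mol, the formyl member one of 5.5 kcal/mol: a difference of 1.7 kcal/mol, and the cyanomethyl member lies lower. On paper, the formyl member's reaction forwards and the cyanomethyl member's backwards add up to an exchange, whose energy is the formyl member's reaction energy less the cyanomethyl member's. Between B3LYP/def2-SVP and B3LYP-D3(BJ)/def2-SVP the shifts in reaction energy are +9.0 kcal/mol for the cyanomethyl member, +9.0 kcal/mol for the formyl member: the difference stays at +1.7 kcal/mol, the same to the tenth. The count for this class covers 397 pairs built from 293 reactions: 0.3 kcal/mol is the median size of a difference's change, 7.8 kcal/mol that of a reaction energy's shift; in eight pairs out of ten the change is 0.9 kcal/mol or less; a lower member is named at B3LYP/def2-SVP in 300 pairs; at B3LYP-D3(BJ)/def2-SVP that member stays lower in 284, gives way in none, and the call is too close in 16; this pair was itself counted. If the pair is a new one of this class, estimate the difference at B3LYP-D3(BJ)/def2-SVP by the one at B3LYP/def2-SVP; eight times out of ten the two lie within 0.9 kcal/mol; in 284 of the 300 ranked pairs the lower member stays the same; for a single reaction energy the median shift is 7.8 kcal/mol, two times the difference's 0.3 kcal/mol or more; what is measured is the change of level, not the error of either level. In this pair the difference is the same to the tenth at both settings, within the rule's 0.9 kcal/mol; at B3LYP/def2-SVP as at B3LYP-D3(BJ)/def2-SVP, the lower reaction energy belongs to the cyanomethyl member.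

How often such an estimate holds was counted on some computed cases of the class; for further cases it may hold less often.

The reaction energies are better taken from ωB97M-V/def2-TZVP, which on the same geometries gives +13.3 kcal/mol for the cyanomethyl member and +15.5 kcal/mol for the formyl member.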